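What could the forecaster see, and what not? It saw two drawn molecules, the bonds that change, and the question put to it; it saw no energy, no length and no bond order. The whole reaction is `CO[c:5]1[cH:8][cH:3]o[cH:4]1.FC(F)(F)[CH:9]=[O:2]>>CO[C:5]1=[CH:8][C@H:3]2O[C@@H:4]1[O:2][C@H:9]2C(F)(F)F`. To name the two sides, partner A is `CO[c:5]1[cH:8][cH:3]o[cH:4]1`, which bears C3, C4, C5 and C8, and partner B is `[O:2]=[CH:9]C(F)(F)F`, which bears O2 and C9. C3 and C4 are the two ring carbons next to the ring oxygen of partner A, a ring of five atoms as drawn. C5 bears the methoxy group. C9 bears the trifluoromethyl group and is doubly bonded to O2. In the product C3-C9 is a new bond and C4-O2 is a new bond. The reacting atoms form a ring of six at the transition state, and its shape is endo.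

The forecaster reasoned that the trifluoromethyl group makes C9 a strong electrophile, so that the carbon-carbon bond should be well along at the saddle point. It reasoned that the methoxy group pushes electron density toward C4 and C8. The carbonyl oxygen was thought to be a poor electrophilic partner, so the carbon-oxygen contact was expected to be the longer of the two. On the energy, the forecaster argued that the furan ring has to give up its stabilisation and that the carbon-oxygen bond being made is weak, so the climb should stay costly despite the activated partners. With one bond advanced and the other only starting, the forecaster concluded that the transition state would lie about midway between the two ends.

What must be known to test this? To begin with, the distances. The optimised saddle point has C3-C9 measuring 1.87 Å at the transition state. On that carbon-carbon contact, the forecast of 2.10 Å for C3-C9 is 0.23 Å longer than the calculated value. And the carbon-oxygen contact? There the same structure shows C4-O2 measuring 2.10 Å. The forecast of 2.32 Å for C4-O2 is 0.22 Å longer than the calculated value.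

How far along are the bonds themselves? A convention is needed for that: the charges are IAO charges and the bond orders are of Wiberg's kind, in the IAO basis, at B3LYP-D3(BJ)/def2-SVP. By that count, C3-C9 has covered 61% of the way to its product bond order at the transition state, and C4-O2 has covered 34% of the way to its product bond order. Over the pair, the two forming bonds have made 47% of their change in bond order on average. As to where the saddle point lies, the blind forecast that the transition state would be central holds: this is a central transition state.

How high is the climb? Here too a convention comes in: barriers are counted from the separated molecules; unless something else is named they are given in electronic energy, in the gas phase, at ωB97X-D/def2-TZVP//B3LYP-D3(BJ)/def2-SVP. The calculation gives a barrier of 15.4 kcal/mol in electronic energy above the separated molecules at ωB97X-D/def2-TZVP//B3LYP-D3(BJ)/def2-SVP in the gas phase. For this height, the blind forecast of 23.0 kcal/mol for the barrier in electronic energy above the separated molecules at ωB97X-D/def2-TZVP//B3LYP-D3(BJ)/def2-SVP in the gas phase lies 7.6 kcal/mol over the calculated value.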